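How high is the barrier when a ruthenium hydride hands its hydrogens to a ketone on a fused bicyclic skeleton? The answer begins with the drawing of the step: `C[C@@]12CC[C@@H]([C@](C)(O)C[OH:1])C[C@]1(O)[C@@H]([C:4](C)=[O:6])CC2.[RuH:3]1<-2<-3<-4<-5<-6(<-[cH]7[c]2([cH]6[c]3(C)[cH]4[c]75C)C)<-[NH2:8]CC[N]1S(=[O:7])(=O)C>>C[C@@]12CC[C@@H]([C@](C)(O)C[OH:1])C[C@]1(O)[C@@H]([C@H:4](C)[OH:6])CC2.[Ru:3]<-1<-2<-3<-4<-56(<-[c]7(C)[cH]1[c]2([cH]5[c]4([cH]37)C)C)[NH:8]CC[N]6S(=[O:7])(=O)C`. Behind both geometries and energies stands OrbMol v2, a neural network potential. In that drawing the metal centre Ru3 holds H3 as a hydride, and the ligand nitrogen N8 holds H8 as an amine hydrogen. In the starting complex Ru3 carries mesitylene and a mesylated ethylenediamine. O7 belongs to the sulfonyl group of that ligand. The partner is a methyl ketone, with C4-O6 as its carbonyl group, attached to the five-membered ring of a skeleton in which a five-membered and a six-membered ring share an edge. That skeleton also carries a tertiary hydroxyl group, and its six-membered ring bears a side chain ending in a primary hydroxyl group, whose hydrogen is H1. What happens here is a transfer of two hydrogens, one from ruthenium and one from nitrogen, to a carbonyl group. As the drawing has it, C4-H3 and O6-H8 form, and Ru3-H3 and N8-H8 break.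

The drawing leaves several matters open. Do the partners stay apart or together at the two ends? At the start and at the end the two drawn molecules form a single complex. Do hydride and proton travel in step, or does one go ahead of the other? The hydride still bridges metal and carbon at the saddle point, nearer to carbon, while the proton is on the move. Does the path stop at an intermediate? The path runs through to the alcohol, and it is less sure that no ion pair, with the hydride alone moved, lies on the way behind a saddle point of its own. What happens between H1 and O7 across the step? Before the step H1···O7 is 1.9 Å, at the transition state 2.0 Å, after the step 2.0 Å.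

The geometry comes next. Bond lengths at the start and the end are left out, as too few were checked. Along the route of the hydride, at the saddle point C4-H3 measures 1.28 Å, and Ru3-H3 is 1.84 Å at the saddle point. Along the route of the proton, at the saddle point O6-H8 measures 1.27 Å, and at the transition state N8-H8 is 1.21 Å. The angle Ru3-H3-C4 is 150° at the saddle, and the angle N8-H8-O6 measures 166° at the transition state. At the saddle point O6-C4 reads 1.33 Å, and Ru3-N8 is 2.08 Å in the transition state.

The energies come last. OrbMol v2 approximates ωB97M-V/def2-TZVPD; a small network trained at that level on similar steps corrected its electronic energies. Electronic energies hold no zero-point energy, and a hydrogen moves in this step. The zero is the starting form, with gas-phase electronic energy. The step has to pass a 24.1 kcal/mol barrier. The barrier is counted from a single conformer and arrangement of the partners, and a lower one is not ruled out. The second minimum sits 12.6 kcal/mol above the first. The alcohol complex faces an activation barrier of 11.5 kcal/mol for the way back.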